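We open with the frontier orbitals of the two molecules on the board: partner A is `[CH2:9]=[N+:4]([O-:3])CC`, which bears O3, N4 and C9, and partner B is `C/[CH:2]=[N:5]/C`, which bears C2 and N5. For partner A the calculation has the HOMO of partner A at -6.1 eV at B3LYP-D3(BJ)/def2-SVP and the LUMO of partner A at -0.7 eV at B3LYP-D3(BJ)/def2-SVP. For partner B it has the HOMO of partner B at -6.7 eV at B3LYP-D3(BJ)/def2-SVP and the LUMO of partner B at 0.1 eV at B3LYP-D3(BJ)/def2-SVP. Which way do electrons go between these two? Pairing each HOMO with the other molecule's LUMO, we find that the gap from the HOMO of partner A to the LUMO of partner B at B3LYP-D3(BJ)/def2-SVP, 6.2 eV, and the gap from the HOMO of partner B to the LUMO of partner A at B3LYP-D3(BJ)/def2-SVP, 6.0 eV, are about the same. We hold on to that question and write out the whole step: `CC[N+:4](=[CH2:9])[O-:3].C/[CH:2]=[N:5]/C>>CC[N:4]1[CH2:9][C@@H:2](C)[N:5](C)[O:3]1`. As drawn, from left to right, this step is a 1,3-dipolar cycloaddition of a nitrone to an imine. This way round is computed here as a rival to the other one; whether partners of these two kinds take it in an experiment is not said here.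

Now we read the drawing. C9 joins C2 and O3 joins N5, so two bonds form and a ring of five atoms closes. C9-N4 drops to a single bond, and C2-N5 drops to a single bond. A methyl group sits on C2, another on N5, and an ethyl group on N4, while C9 is a bare methylene end. Does an intermediate lie on the way? The path runs in one stage, through an endo transition state with a single imaginary frequency of 452i cm-1.

What does the saddle point look like? The optimised structure has 1.89 Å for C9-C2 and 2.19 Å for O3-N5 at the transition state. Beside these we set C9-C2 measuring 1.56 Å at the product end of the path, with O3-N5 measuring 1.48 Å. How far has each new bond come? By bond order is meant the Wiberg bond order in the IAO basis, by charge the IAO charge, at B3LYP-D3(BJ)/def2-SVP. At the transition state, C9-C2 is further along than O3-N5. In numbers, C9-C2 stands at 58% of its change in bond order at the transition state, while O3-N5 stands at 37% of its change in bond order. And where does this point lie between the two ends? The saddle point is central, and on average the two forming bonds stand at 47% of their change in bond order at the transition state.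

Back to our question about the electrons: partner A has given up 0.08 e of charge at the transition state, and partner B has taken up 0.08 e of charge at the transition state.

Now for the energies. Unless something else is named, an energy here is an electronic energy at ωB97X-D/def2-TZVP on geometries from B3LYP-D3(BJ)/def2-SVP in the gas phase, and a barrier is counted from the complex of the two partners. What does it cost to bend each partner into shape? Here the calculation finds that the electronic distortion energy of partner A at B3LYP-D3(BJ)/def2-SVP in the gas phase, 19.1 kcal/mol, is larger than that of partner B, 16.7 kcal/mol. Against this cost we write an electronic interaction energy of -18.4 kcal/mol between the two distorted partners at the transition state at B3LYP-D3(BJ)/def2-SVP in the gas phase. How high is the step, then? We arrive at a barrier of 29.5 kcal/mol in electronic energy above the complex of the two partners at ωB97X-D/def2-TZVP//B3LYP-D3(BJ)/def2-SVP in the gas phase. And where does the step end? It closes with a reaction energy in electronic energy between the minima at the two ends of the path at ωB97X-D/def2-TZVP//B3LYP-D3(BJ)/def2-SVP in the gas phase that comes to 8.3 kcal/mol.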